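Bonds to make and break in `C[Si](C)(C)O[CH2:3][CH2:7][S@@:2](C)=[O:1]>>C[S:2][OH:1].C[Si](C)(C)O[CH:3]=[CH2:7]`: H3-O1 has to form, H3-C3 and C7-S2 have to break. As drawn, from left to right, this step is a sulfoxide syn elimination.

Take the reactant, `C[S@@:2](=[O:1])[CH2:7][CH2:3]O[Si](C)(C)C`, piece by piece. It is an open chain, with no ring anywhere. S2 is a stereocentre as drawn and carries three groups: a methyl group, O1 and the methylene carbon C7. C7 bears two hydrogens and is bonded to S2 and C3. C3 is also a methylene carbon; one of its two hydrogens is H3, and its remaining substituent is an oxygen that carries a trimethylsilyl group. Read along the chain from O1 and the atoms run S2, C7, C3, H3, so the oxygen that takes up the hydrogen and the carbon that gives it up belong to the same molecule. One molecule stands on the left of the arrow, two on the right, and no second reagent is drawn. H3-C3 breaks at the carbon that bears the silyl ether oxygen, and C7-S2 breaks at the neighbouring carbon. C3-C7 rises to a double bond, and S2-O1 drops to a single bond. No bond to silicon stands among those that change, and the methyl group stays on S2.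

The products are `C[S:2][OH:1]` and `[CH2:7]=[CH:3]O[Si](C)(C)C`. One is methanesulfenic acid: new in it is H3-O1, and S2 now bears the methyl group and O1. The other is a trimethylsilyl enol ether: new in it is the C3-C7 double bond, with C3 bearing one hydrogen and the silyl ether oxygen, and C7 two hydrogens.

The geometries come from B3LYP-D3(BJ)/def2-SVP; the barriers, electronic energies in the gas phase, count from the reactant at its lowest located minimum. 27.3 kcal/mol at B3LYP-D3(BJ)/def2-SVP, 33.8 kcal/mol at B3LYP-D3(BJ)/def2-TZVP: this step's barrier moves by +6.5 kcal/mol between the two. Among the 35 steps of its class computed alike the median move is +6.5 kcal/mol; between +6.0 kcal/mol and +7.2 kcal/mol lie eight of ten: this step lies inside that span. In eight of ten or more of these steps the class's median, added to the barrier at B3LYP-D3(BJ)/def2-SVP, gave the barrier at B3LYP-D3(BJ)/def2-TZVP to within 0.7 kcal/mol: on a next step of the class computed alike allow for that much. On this step itself 27.3 kcal/mol with the median added gives 33.8 kcal/mol, 0.0 kcal/mol from the 33.8 kcal/mol at B3LYP-D3(BJ)/def2-TZVP: within that allowance; with nothing added the two barriers lie 6.5 kcal/mol apart; this step is one of the 35 steps counted.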